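`CO[C@@:3]12[CH:10]=[CH:8][C@@H:1]([O:5][C:6]1=O)[C:11](OC)=[CH:4]2>>CO[c:3]1[cH:10][cH:8][cH:1][c:11](OC)[cH:4]1.O=[C:6]=[O:5]`

`CO[C@@:3]12[CH:10]=[CH:8][C@@H:1]([O:5][C:6]1=O)[C:11](C(F)(F)F)=[CH:4]2>>CO[c:3]1[cH:10][cH:8][cH:1][c:11](C(F)(F)F)[cH:4]1.O=[C:6]=[O:5]`

The two reactions drawn here belong to one class: read from left to right, each is a retro-Diels-Alder loss of carbon dioxide from the bicyclic adduct of a 2-pyrone and an alkyne.

The single change between the two structures is the group on C11: a methoxy group in the methoxy member, a trifluoromethyl group in the trifluoromethyl member. Each reactant is a bicyclic lactone, a six-membered carbon ring spanned by a two-atom ester bridge. The bridgeheads are C3 and C1. C3 carries a methoxy group in both members and is bonded to C10, C4 and the carbonyl carbon C6. C1 carries a hydrogen and is bonded to C8, C11 and the ester oxygen O5. The bridge itself is O5-C6. The two remaining links between the bridgeheads each hold one drawn double bond, C10-C8 on one side and C4-C11 on the other.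

In both members, two bonds break, C3-C6 and C1-O5, and none forms. The bridge leaves as carbon dioxide, in which O5-C6 rises to a double bond. No drawn bond to C11 breaks. The varied group therefore stands next to a reacting atom: C11 is bonded directly to C1, one end of a breaking bond, and is linked to the other bridgehead, C3, through C4.

The six ring carbons end as a benzene ring. In the methoxy member it carries methoxy groups on C3 and C11. In the trifluoromethyl member it carries a methoxy group on C3 and a trifluoromethyl group on C11. C4 stands between the two substituted carbons.

The geometries come from B3LYP-D3(BJ)/def2-SVP for both kinds of energy, the harmonic frequencies from the same level; the barriers are given at B3LYP-D3(BJ)/def2-SVP, in the gas phase, all of them; the two barriers have the same kind of zero: the reactant at its lowest located minimum; gaps of 1.0 kcal/mol or less are left uncalled; zero-point-corrected means that the zero-point energy of the harmonic vibrations is added to the electronic energy.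

For the methoxy member the barrier in electronic energy is 14.5 kcal/mol, for the trifluoromethyl member it is 12.6 kcal/mol, a gap of 1.9 kcal/mol with the trifluoromethyl member as the lower.

In the zero-point-corrected energy, the methoxy member has a barrier of 13.0 kcal/mol and the trifluoromethyl member one of 11.2 kcal/mol: the two lie 1.8 kcal/mol apart, and the trifluoromethyl member has the lower barrier.

Going from electronic energy to the zero-point-corrected energy, the barrier of the methoxy member moves by -1.5 kcal/mol, that of the trifluoromethyl member by -1.4 kcal/mol; the gap, the trifluoromethyl member's barrier less the methoxy member's, goes from -1.9 kcal/mol to -1.8 kcal/mol: a move of 0.1 kcal/mol.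

Over 329 counted pairs, made of 247 reactions of this class, a barrier's move has a median size of 1.7 kcal/mol, a gap's move one of 0.1 kcal/mol, and eight of ten gaps move by no more than 0.2 kcal/mol; of the 129 pairs with a called gap in electronic energy the order is the same in the zero-point-corrected energy for 123, the other way round for none and too close to call for 6; this pair is among those counted.

With a further pair of the class in view, the estimate of the gap in the zero-point-corrected energy is the gap in electronic energy, to within 0.2 kcal/mol in eight cases of ten; against a gap's 0.1 kcal/mol, a barrier's own median move is 1.7 kcal/mol: twice as much or more; what is counted is what the change of the kind of energy does to a pair's gap, not the error of the harmonic treatment.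

For this pair the gap's move is 0.1 kcal/mol: within the 0.2 kcal/mol that covers eight cases of ten; the trifluoromethyl member has the lower barrier in electronic energy and in the zero-point-corrected energy alike: the order holds.

How often such an estimate holds was counted on some computed cases of the class; for further cases it may hold less often.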